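`CO[C:4]([O:3][C@H:9](C(C)C)[CH:8]=[CH2:7])=[CH2:5]`

Start with the ring. Six atoms take part: O3, C4, C5, C7, C8, C9. At the saddle point the reacting atoms form a ring of six atoms, and its shape is a chair.

I read the reactant, `CO[C:4]([O:3][C@H:9](C(C)C)[CH:8]=[CH2:7])=[CH2:5]`. C4 carries a methoxy group, the oxygen O3 and the terminal methylene C5. O3 is bound to C9. C9 carries the isopropyl group and the vinyl unit made of C8 and C7. The two ends of the chain are C5 and C7. They are not bonded yet.

Now the product, `CO[C:4](=[O:3])[CH2:5][CH2:7]/[CH:8]=[CH:9]/C(C)C`. C5-C7 forms. O3-C9 breaks. C4-O3 rises to a double bond, which gives the methyl ester group. C9-C8 rises to a double bond. C5-C4 drops to a single bond. C8-C7 drops to a single bond. One bond forms, one breaks, four change their order. All of it is in the same step.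

The geometries of the saddle point and of the minima on both sides were optimised at B3LYP-D3(BJ)/def2-SVP. Every other level is a single point on those geometries.

How high is the climb? One convention before any energy: unless something else is named, an energy here is an electronic energy at B3LYP-D3(BJ)/def2-SVP in the gas phase, and a barrier is counted from the reactant at its lowest located minimum. The optimisation level itself yields an 18.4 kcal/mol barrier in electronic energy above the reactant at its lowest located minimum at B3LYP-D3(BJ)/def2-SVP in the gas phase. On the far side stands a reaction energy in electronic energy between the separate, relaxed molecules of the two sides at B3LYP-D3(BJ)/def2-SVP in the gas phase that comes to -35.1 kcal/mol.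

What does the number become at another level, with the structures kept? I take the one with the same basis set next. There I find a 21.0 kcal/mol barrier in electronic energy above the reactant at its lowest located minimum at PBE0-D3(BJ)/def2-SVP//B3LYP-D3(BJ)/def2-SVP in the gas phase. As for the shift, going from B3LYP-D3(BJ)/def2-SVP to PBE0-D3(BJ)/def2-SVP//B3LYP-D3(BJ)/def2-SVP, in electronic energy in the gas phase, raises the barrier, counted from the reactant at its lowest located minimum, by 2.6 kcal/mol. The product side comes with a reaction energy in electronic energy between the separate, relaxed molecules of the two sides at PBE0-D3(BJ)/def2-SVP//B3LYP-D3(BJ)/def2-SVP in the gas phase that comes to -36.9 kcal/mol.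

Then the two remaining levels, one basis set after the other. On the same geometries I get a 23.7 kcal/mol barrier in electronic energy above the reactant at its lowest located minimum at M06-2X/6-31G(d)//B3LYP-D3(BJ)/def2-SVP in the gas phase. Against the geometry's own level, going from B3LYP-D3(BJ)/def2-SVP to M06-2X/6-31G(d)//B3LYP-D3(BJ)/def2-SVP, in electronic energy in the gas phase, raises the barrier, counted from the reactant at its lowest located minimum, by 5.3 kcal/mol. For the whole step I note a reaction energy in electronic energy between the separate, relaxed molecules of the two sides at M06-2X/6-31G(d)//B3LYP-D3(BJ)/def2-SVP in the gas phase that comes to -34.4 kcal/mol.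

Now the last basis set. The calculation gives a 23.5 kcal/mol barrier in electronic energy above the reactant at its lowest located minimum at M06-2X/6-311+G(d,p)//B3LYP-D3(BJ)/def2-SVP in the gas phase. Here going from B3LYP-D3(BJ)/def2-SVP to M06-2X/6-311+G(d,p)//B3LYP-D3(BJ)/def2-SVP, in electronic energy in the gas phase, raises the barrier, counted from the reactant at its lowest located minimum, by 5.1 kcal/mol. The step closes with a reaction energy in electronic energy between the separate, relaxed molecules of the two sides at M06-2X/6-311+G(d,p)//B3LYP-D3(BJ)/def2-SVP in the gas phase that comes to -34.0 kcal/mol.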